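`C=CC[N:9]=[N+:8]=[N-:2].FC(F)(F)[C:6]#[CH:5]`

The allyl group sits on N9 of the azide `C=CC[N:9]=[N+:8]=[N-:2]`, joined through its methylene carbon, and N9 is bonded to N8, the central nitrogen, which bears the formal positive charge, while the terminal N2 bears the formal negative charge. In the alkyne `FC(F)(F)[C:6]#[CH:5]` the trifluoromethyl group sits on C6, and C5, at the other end of the triple bond, carries the hydrogen. Each reactant thus presents two different ends: N9 and N2 on the azide, C5 and C6 on the alkyne. The product `C=CC[n:9]1[n:8][n:2][c:6](C(F)(F)F)[cH:5]1` shows how these ends are paired: N9 is bonded to C5, and N2 is bonded to C6. Two bonds form, N9-C5 and N2-C6, and no bond breaks. The product holds a five-membered triazole ring of three nitrogens and two carbons. The azide supplies the chain N9, N8, N2 and the alkyne supplies C5 and C6. The triple bond C5-C6 of the alkyne appears in the product as a ring bond, and N9-N8 and N8-N2, drawn double in the azide, appear there as ring bonds too. The allyl nitrogen N9 and the trifluoromethyl carbon C6 stand on either side of C5, the one ring carbon with a hydrogen, and N8 and N2 complete the ring on the other side. No atom leaves and no hydrogen moves: the product holds every atom of both reactants. The carbon-carbon double bond of the allyl group lies outside the reacting atoms and is drawn the same in the azide and in the product. What remains to ask is how high the barrier of this step is. Each number in a solvent rests on single points at the gas-phase geometries, in electronic energy at B3LYP-D3(BJ)/def2-SVP, and is set against the gas phase; the barrier is counted from the complex of the two partners; up to 0.5 kcal/mol counts as about the same. For the addition of the azide to the alkyne the calculation gives a barrier of 15.5 kcal/mol in the gas phase. Acetonitrile lowers the barrier by 0.3 kcal/mol in the conductor-like model and lowers it by 0.9 kcal/mol in SMD: the first counts as about the same as in the gas phase. Toluene lowers the barrier by 0.1 kcal/mol in the conductor-like model and lowers it by 0.7 kcal/mol in SMD: the first counts as about the same as in the gas phase. In the conductor-like model the barrier comes out about the same in acetonitrile and in toluene: 0.2 kcal/mol apart. Charges are IAO charges. The labelled atoms are N9, N8 and N2 of the azide and C5 and C6 of the alkyne; N9-C5 and N2-C6 are the new bonds, and N9-N8, N8-N2 and C5-C6 are the existing bonds whose order changes. At the transition state the labelled atoms bear 0.19 e less charge, signs aside, than at the reactant end of the path. In every 100 steps computed alike whose labelled atoms bear over 0.10 e less charge, signs aside, at the transition state, acetonitrile in the conductor-like model lowers the barrier in 31, raises it in 34 and leaves it about the same in 35: this step belongs to the 35 with about the same barrier; in SMD acetonitrile lowers this step's barrier.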